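Start with the drawing, and trust nothing beyond it yet: `Cl[C:2]#[N+:8][N-:1]c1ccccc1.[CH2:9]=[O:4]>>Cl[C:2]1=[N:8][N:1](c2ccccc2)[CH2:9][O:4]1`. C2 carries a chlorine and N1 carries a phenyl ring, while N8 is bonded only to C2 and N1. C9 bears two hydrogens and its double bond to O4. As drawn, from left to right, this step is a 1,3-dipolar cycloaddition of a nitrile imine to a carbonyl group. Partner A is `Cl[C:2]#[N+:8][N-:1]c1ccccc1`, which bears N1, C2 and N8, and partner B is `[CH2:9]=[O:4]`, which bears O4 and C9. Two bonds form, C2-O4 and N1-C9, and a five-membered ring closes. O4-C9 drops to a single bond, and C2-N8 is drawn triple on the left and double on the right.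

What has to be known? A drawing of the two ends says nothing about the structure in between, so the first thing to ask is how long the new contacts are at the saddle point. The optimised structure has lengths of 2.14 Å for C2-O4 and 2.18 Å for N1-C9 at the transition state. The path ends with C2-O4 at 1.36 Å at the product end of the path and N1-C9 at 1.46 Å.

Lengths alone leave open how far each bond has changed. Charges are IAO charges and bond orders are Wiberg bond orders in the IAO basis, at B3LYP-D3(BJ)/def2-SVP. The bond order of C2-O4 at the transition state, 0.21, is smaller than that of N1-C9, 0.29. The two forming bonds have made 23% of their change in bond order on average at the transition state, and the saddle point is early. Is there any intermediate to look for? In the calculation, the path has a single stage.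

Which partner gives electrons? Partner A has given up 0.12 e of charge at the transition state, and partner B has taken up 0.12 e of charge at the transition state.

Energies need a convention before they mean anything: barriers are counted from the separated molecules; unless something else is named they are given in enthalpy, in the gas phase, at ωB97M-V/def2-TZVP//B3LYP-D3(BJ)/def2-SVP. What does it cost to bend each partner into shape? The electronic distortion energy of partner A at B3LYP-D3(BJ)/def2-SVP in the gas phase, 11.5 kcal/mol, is larger than that of partner B, 3.0 kcal/mol. Against that cost stands an electronic interaction energy of -14.1 kcal/mol between the two distorted partners at the transition state at B3LYP-D3(BJ)/def2-SVP in the gas phase.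

How high is the barrier, and can one functional be trusted with it? Keeping the structures of the saddle point and of the minima on both sides as B3LYP-D3(BJ)/def2-SVP gave them, the barrier in enthalpy above the separated molecules in the gas phase is 4.7 kcal/mol at M06-2X/6-311+G(d,p), 3.4 kcal/mol at M06-2X/6-31G(d), 4.9 kcal/mol at ωB97X-D/6-311+G(d,p) and 4.0 kcal/mol at ωB97M-V/def2-TZVP. Where does the step end? The calculation closes it with a -60.8 kcal/mol reaction energy in enthalpy between the separate, relaxed molecules of the two sides at ωB97M-V/def2-TZVP//B3LYP-D3(BJ)/def2-SVP in the gas phase.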